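`Br[C:7]#[N+:1][O-:8].COC(=O)[C:9](OC(C)=O)=[CH2:5]`

Bonds to make: C7-C9 forms and O8-C5 forms. Bonds to break outright: none. C7-N1 drops to a double bond, and C9-C5 drops to a single bond. The whole change as drawn is `Br[C:7]#[N+:1][O-:8].COC(=O)[C:9](OC(C)=O)=[CH2:5]>>COC(=O)[C@@:9]1(OC(C)=O)[C:7](Br)=[N:1][O:8][CH2:5]1`.

Now the two molecules. One is bromonitrile oxide, `Br[C:7]#[N+:1][O-:8]`: a chain of three heavy atoms, C7, N1 and O8. Bromine sits on C7, N1 carries the formal plus charge and O8 the formal minus charge. Bromine is the one substituent here, and it stands directly on a reacting carbon.

The other is the alkene, `COC(=O)[C:9](OC(C)=O)=[CH2:5]`. C9 is the substituted alkene carbon. It holds two groups: the methyl ester group, attached through its carbonyl carbon, and the acetoxy group, attached through its oxygen. C5 is the methylene end, with two hydrogens and no other group. So the bromine-bearing carbon of the first molecule pairs with the alkene carbon that holds both groups, and the oxygen end pairs with the bare methylene end.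

The product is `COC(=O)[C@@:9]1(OC(C)=O)[C:7](Br)=[N:1][O:8][CH2:5]1`, a five-membered ring with one oxygen, one nitrogen and three carbons. Going round it, the atoms run O8, N1, C7, C9, C5 and back to O8. Every atom of both molecules ends up in this one product. Bromine stays on C7, which now stands in the ring between N1 and C9. The methyl ester group and the acetoxy group both stay on C9, which has four different neighbours and is drawn with a defined configuration. C5 is now a ring methylene between O8 and C9, still with its two hydrogens.

A card of this reaction's class is counted over 48 reactions that we have computed ourselves, each with a path that joins its two ends; each is, as drawn, a 1,3-dipolar cycloaddition of a nitrile oxide to an alkene; all of them are computed here along the path that bonds the substituted carbon of the alkene to the carbon end of the dipole, pair a nitrile oxide with a 1,1-disubstituted alkene, and vary in the group on the nitrile oxide's carbon and in the group on the acrylate carbon that bears the ester. The level is ωB97M-V/def2-TZVP//B3LYP-D3(BJ)/def2-SVP in the gas phase, the energies are electronic, and a barrier counts from the separated molecules. Eight of ten barriers of the card lie between 9.2 kcal/mol and 14.7 kcal/mol; the median is 11.9 kcal/mol. How far such an estimate carries, the members show: left out in turn and given the median of the others, they are missed by 1.8 kcal/mol on the mean; for 58% of them the estimate lies within two kcal/mol. Left out in its turn, this reaction is given 11.9 kcal/mol. The barrier from the calculation itself is 10.8 kcal/mol. This barrier lies inside the span in which eight of ten of the card's barriers lie. The estimate missed by 1.1 kcal/mol, too high; that is smaller than the card's mean error of 1.8 kcal/mol. At the saddle point, C7-C9 measures 2.20 Å to 2.29 Å in eight of ten of the card's reactions, 2.24 Å by the card's estimate and 2.27 Å in the calculation; O8-C5 measures 2.11 Å to 2.25 Å in eight of ten of the card's reactions, 2.20 Å by the card's estimate and 2.23 Å in the calculation. Judged by how far the bond changes have come, the transition state is early.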